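Look at the chain as drawn, `C(C/[CH:3]=[CH:6]/[CH:5]=[CH2:2])C[CH:7]=[CH2:1]`. At one end you find a diene, C3 to C6 to C5 to C2, with plain hydrogens on C6, C5 and C2. At the other end sits a terminal alkene made of C7 and C1. Three methylene groups link C3 to C7, and that is all the decoration there is. What must happen on the way to `C1C[C@@H:3]2[CH:6]=[CH:5][CH2:2][CH2:1][C@H:7]2C1`? C2-C1 forms and C3-C7 forms. C5-C6 rises to a double bond, while C2-C5, C6-C3 and C1-C7 each drop to a single bond. The product has a six-membered ring fused to a five-membered ring. The shape of the transition state is trans.

How high would you put the climb with no computer at hand? The forecaster reasoned that neither partner carries an activating group. It expected a barrier like that of an unactivated parent cycloaddition, and it expected an extra cost for folding the chain and turning the diene into its reactive arrangement. The forecaster judged that the short tether would demand little twisting of the forming bonds. For the reaction energy, the forecaster argued that trading three pi bonds for two sigma bonds and one new pi bond should release much energy. It thought that the new rings, the trans fusion and the lost conjugation would take a little of that back.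

Now you need a convention: the level is ωB97M-V/def2-TZVP//B3LYP-D3(BJ)/def2-SVP in the gas phase and the energies are given in electronic energy, unless something else is named; a barrier is counted from the reactant at its lowest located minimum. The saddle point then stands as a 28.7 kcal/mol barrier in electronic energy above the reactant at its lowest located minimum at ωB97M-V/def2-TZVP//B3LYP-D3(BJ)/def2-SVP in the gas phase. On that height, the blind forecast of 26.0 kcal/mol for the barrier in electronic energy above the reactant at its lowest located minimum at ωB97M-V/def2-TZVP//B3LYP-D3(BJ)/def2-SVP in the gas phase lies 2.7 kcal/mol under the calculated value. The blind forecast of -36.0 kcal/mol for the reaction energy in electronic energy between the separate, relaxed molecules of the two sides at ωB97M-V/def2-TZVP//B3LYP-D3(BJ)/def2-SVP in the gas phase lies 1.0 kcal/mol under the calculated value and counts as a hit.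

Which other numbers belong to the same saddle point? Walk through the kinds of energy. With vibrations at rest counted in, you get a 29.8 kcal/mol barrier in electronic energy with zero-point energy above the reactant at its lowest located minimum at ωB97M-V/def2-TZVP//B3LYP-D3(BJ)/def2-SVP in the gas phase. For the thermal step, going from electronic energy to enthalpy at B3LYP-D3(BJ)/def2-SVP in the gas phase moves the barrier, counted from the reactant at its lowest located minimum, by 0.4 kcal/mol, which counts as about the same. Next comes a 32.9 kcal/mol barrier in free energy (harmonic, 1 atm) above the reactant at its lowest located minimum at ωB97M-V/def2-TZVP//B3LYP-D3(BJ)/def2-SVP in the gas phase. Treat the soft vibrations differently and you read a 32.0 kcal/mol barrier in free energy (low modes after Grimme, 1 atm) above the reactant at its lowest located minimum at ωB97M-V/def2-TZVP//B3LYP-D3(BJ)/def2-SVP in the gas phase. The standard state of a free energy for dissolved species is a fixed reference concentration in place of a fixed reference pressure. With that change you find a 32.9 kcal/mol barrier in free energy (harmonic, 1 M) above the reactant at its lowest located minimum at ωB97M-V/def2-TZVP//B3LYP-D3(BJ)/def2-SVP in the gas phase.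

What do other levels make of it? Here on the geometries optimised at B3LYP-D3(BJ)/def2-SVP, the saddle point's and those of the minima on both sides, the barrier in electronic energy above the reactant at its lowest located minimum in the gas phase comes to 24.1 kcal/mol at B3LYP-D3(BJ)/def2-SVP, 25.6 kcal/mol at M06-2X/6-31G(d), 28.2 kcal/mol at M06-2X/def2-TZVP, 29.4 kcal/mol at ωB97X-D/6-311+G(d,p) and 28.7 kcal/mol at ωB97M-V/def2-TZVP.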